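Let us put the drawing on the board first: `Clc1ccc([N:7]=[N+:8]=[N-:5])cc1.O=C[CH:4]=[CH2:2]>>O=C[C@@H:4]1[N:7](c2ccc(Cl)cc2)[N:8]=[N:5][CH2:2]1`. The aryl azide `[N-:5]=[N+:8]=[N:7]c1ccc(Cl)cc1` has its para-chlorophenyl ring on N7, and N5 is the terminal nitrogen. The partner drawn here, `[CH2:2]=[CH:4]C=O`, has a formyl group on C4, and C2 is the bare methylene end of its double bond. In the second member the formyl group gives way to a methoxy group, and the partner becomes `[CH2:2]=[CH:4]OC`. Everything else stays as drawn. The group we change sits directly on C4, an atom that gains a bond. N7-C4 forms at one end and N5-C2 forms at the other. In the product, C4 bears the group and is bonded to N7, which keeps the aryl ring, while C2 ends as a methylene bonded to N5. N8 stands between the two nitrogens in a ring of five atoms.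

The forecaster reasoned from the drawings alone that the chlorine would make the aryl azide somewhat electron-poor, so its best partner would be an electron-rich alkene. It reasoned that the methoxy group would push density onto C2 and suit that carbon to N5. The forecaster judged that the formyl group would make C2 the electrophilic end and leave this orientation mismatched. It concluded that the methoxy member would have the lower barrier, and it expected a clear gap between the two.

Unless the sentence names something else, read every energy as electronic energy at ωB97M-V/def2-TZVP on geometries from B3LYP-D3(BJ)/def2-SVP in the gas phase and every barrier as measured from the separated molecules. As to the order of the two barriers, the blind forecast that the methoxy member would have the lower barrier does not hold: the barrier in electronic energy above the separated molecules at ωB97M-V/def2-TZVP//B3LYP-D3(BJ)/def2-SVP in the gas phase for the formyl member, 18.2 kcal/mol, is lower than that for the methoxy member, 19.5 kcal/mol. The blind forecast of 3.0 kcal/mol for the gap by which the methoxy member would lie below the other, both barriers taken in electronic energy above the separated molecules at ωB97M-V/def2-TZVP//B3LYP-D3(BJ)/def2-SVP in the gas phase, came out 4.3 kcal/mol too large. Read from the formyl member to the methoxy member, the barrier in electronic energy above the separated molecules at ωB97M-V/def2-TZVP//B3LYP-D3(BJ)/def2-SVP in the gas phase of the methoxy member lies 1.3 kcal/mol above that of the formyl member.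

Now we look at the two transition states, where the reacting atoms form a ring of five atoms in each member. Charges are IAO charges and bond orders are Wiberg bond orders in the IAO basis, at B3LYP-D3(BJ)/def2-SVP. The transition state is early in both members, and the two members are about the same in the mean share of their change in bond order that the two forming bonds have made and the charge on N5, all at the transition state. How evenly do the two forming bonds move? The synchronicity at the transition state of the methoxy member, 0.74, is smaller than that at the transition state of the formyl member, 0.80, and at the transition state of the methoxy member, N5-C2 is further along than N7-C4.

Next we go round the reacting atoms, beginning at the carbon that carries the group. The charge on C4 at the transition state of the formyl member, -0.15 e, is more negative than that at the transition state of the methoxy member, 0.12 e. At the other carbon, the charge on C2 at the transition state of the formyl member, -0.25 e, is more positive than that at the transition state of the methoxy member, -0.35 e.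

Where does the step end? The reaction energy in electronic energy between the separate, relaxed molecules of the two sides at ωB97M-V/def2-TZVP//B3LYP-D3(BJ)/def2-SVP in the gas phase for the formyl member, -27.4 kcal/mol, is higher than that for the methoxy member, -31.8 kcal/mol.

That leaves the nitrogen that bears the aryl ring. The charge on N7 at the transition state of the methoxy member, -0.22 e, is more negative than that at the transition state of the formyl member, -0.16 e. Does the charge on N7 go along with the barrier here?

In this pair the lower barrier in electronic energy above the separated molecules at ωB97M-V/def2-TZVP//B3LYP-D3(BJ)/def2-SVP in the gas phase goes with the less negative charge on N7 at the transition state.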